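The bonds to be made and changed in `C[N:7]1C(N)(N)N[CH:9]=[CH:2]1>>C[N@+:7]12C(N)(N)N[C@H:9]1[CH-:2]2` are N7-C9 and C2-C9. The steps classed with this one are steps that start from one molecule, taken from a public data set and computed anew; they share one pattern of bonds with it: a carbon-nitrogen bond forms and a carbon-carbon double bond becomes a single bond. The sorting looks at the changing bonds and at which of them share an atom, at nothing beyond in the molecule; the members hold up to 10 non-hydrogen atoms. The reactant is a neutral five-membered ring of three carbon atoms and two nitrogen atoms. N7 carries a methyl group and is bonded to C2 and to a ring carbon bearing two amino groups. That carbon is linked through the second ring nitrogen, which bears one hydrogen, to C9. C2 and C9 each carry one hydrogen and share the only double bond of the ring. Between N7 and C9 lies C2 on the short side of the ring and two atoms on the long side. N7-C9 forms across the ring, and C2-C9 drops to a single bond. The new bond divides the ring: N7, C2 and C9 make a three-membered ring, while N7, C9, the diamino carbon and the hydrogen-bearing nitrogen make a four-membered ring, and the two rings share N7-C9. N7 now bears the methyl group, C2, C9 and the diamino carbon, with a formal positive charge. C9 bears N7, C2, its ring nitrogen and one hydrogen, with no formal charge. C2 bears N7, C9 and one hydrogen, with a formal negative charge. Barriers from the minimum at the reactant end of the path, in electronic energy, in the gas phase, on geometries optimised at B3LYP-D3(BJ)/def2-SVP. 91.1 kcal/mol at M06-2X/def2-TZVP, 89.0 kcal/mol at ωB97M-V/def2-TZVP: this step's barrier moves by -2.1 kcal/mol between the two. Of its class 96 steps are computed alike: for them that move has a median of -1.2 kcal/mol, and eight of ten lie between -2.0 kcal/mol and 0.0 kcal/mol: this step lies under the lower end of that span. The barrier at ωB97M-V/def2-TZVP of a next step computed alike is estimated by its barrier at M06-2X/def2-TZVP with the class's median added, give or take 1.2 kcal/mol: eight of ten or more of the counted steps lay inside. This step itself: 91.1 kcal/mol at M06-2X/def2-TZVP against 89.0 kcal/mol at ωB97M-V/def2-TZVP, 2.1 kcal/mol apart; with the median added 89.9 kcal/mol, 0.9 kcal/mol apart: within the allowance; the allowance is the greater distance from the median to an end of the span, so a step past the end nearer the median may still lie within it. The 96 steps counted include this step.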